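A: Look at the groups in `C1CCC([C@@H:9]([C:3]#[CH:1])[O:8][CH:2]=[CH2:5])C1>>C1CCC([CH:9]=[C:3]=[CH:1][CH2:5][CH:2]=[O:8])C1`. C9 carries one hydrogen, a cyclopentyl ring, the ethynyl group and the ether oxygen O8.

B: What sits on the other side of O8?

A: A vinyl group. O8 is bonded to C2, which carries one hydrogen and is double-bonded to the methylene end C5. In the ethynyl group, C3 is bonded to C9 and triple-bonded to the terminal carbon C1, which carries the alkyne hydrogen.

B: What does the product side demand of that skeleton?

A: C5 is bonded to C1 in the product, and C9 no longer holds O8. So one carbon-carbon bond forms and one carbon-oxygen bond breaks: C5-C1 forms and O8-C9 breaks.

B: And the bonds along the chain between those two sites?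

A: C2-O8 rises to a double bond, and C2 is now the carbon of an aldehyde group. C5-C2 drops to a single bond, and C5 is a methylene group between C1 and C2. C9-C3 rises to a double bond, while C3-C1 drops from a triple to a double bond. C3 is the middle carbon of an allene, with C9 and C1 at its ends.

B: Does the cyclopentyl ring take part?

A: As drawn, it stays bonded to C9 on both sides of the arrow, and the hydrogen on C9 stays as well.

B: How are the reacting atoms linked at the saddle point?

A: Count round the chain: C1, C3, C9, O8, C2, C5, and the new C5-C1 bond closes the loop. At the saddle point the reacting atoms form a ring of six atoms.

B: How high is that saddle point?

A: No structure was relaxed in a solvent: each number there rests on single points at the gas-phase geometries and is set against the gas phase; energies are electronic, at B3LYP-D3(BJ)/def2-SVP, the barrier counted from the minimum at the reactant end of the path; 0.5 kcal/mol or less counts as about the same. The calculation finds a barrier of 25.3 kcal/mol in the gas phase for this step.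

B: For acetonitrile, the conductor-like model raises the barrier by 0.5 kcal/mol; SMD raises it by 0.1 kcal/mol: both count as about the same as in the gas phase. For toluene, the conductor-like model raises the barrier by 0.3 kcal/mol; SMD lowers it by 0.5 kcal/mol: both count as about the same as in the gas phase.

A: Between the two solvents in the conductor-like model the barrier differs by 0.2 kcal/mol, which counts as about the same. The charges are IAO charges.

B: The labelled atoms are C1 and C3 of the ethynyl group, C9 with its cyclopentyl ring, the ether oxygen O8, and C2 and C5 of the vinyl group; at them C5-C1 forms, O8-C9 breaks, C2-O8 and C9-C3 rise to double bonds, C5-C2 drops to a single bond and C3-C1 drops from a triple to a double bond.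

A: Signs aside, the labelled atoms bear about as much charge at the transition state as at the reactant end of the path. Take 100 steps computed alike whose labelled atoms bear about as much charge, signs aside, at the transition state: acetonitrile in the conductor-like model lowers the barrier in 55 of them, leaves it about the same in 33 and raises it in 12; this step is among the 33 with about the same barrier; in SMD acetonitrile leaves this step's barrier about the same.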